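Let us put the step on the board and take our time with it: `C[C:2]1=[CH:4]C[CH:1]=[CH:9]1.FC(F)C[CH:3]=[O:8]>>C[C:2]1=[CH:9][C@H:1]2C[C@@H:4]1[O:8][C@H:3]2CC(F)F`. The forecaster pictured the five-membered ring as the electron-rich party and the carbonyl as the electrophile, and it reasoned that the two new bonds should not form evenly.

As drawn, from left to right, this step is a hetero-Diels-Alder reaction of a diene with a heterodienophile. On the board, partner A is `C[C:2]1=[CH:4]C[CH:1]=[CH:9]1`, which bears C1, C2, C4 and C9, and partner B is `[O:8]=[CH:3]CC(F)F`, which bears C3 and O8.

Let us read the drawing before we go on. In partner A, C2 carries the methyl group and is double-bonded to C4, C9 is double-bonded to C1, and a methylene carbon links C1 to C4. Partner B is an aldehyde, with a difluoromethyl group on the carbon next to C3. Two bonds form, C1-C3 and C4-O8. In the product, C3-O8 drops to a single bond, C2-C4 and C1-C9 drop to single bonds, and C9-C2 rises to a double bond. The methylene carbon now bridges C1 and C4.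

How should the two new bonds divide the work? The carbonyl carbon should be the more electrophilic end, and carbon-carbon bonding should run further than carbon-oxygen bonding. The methyl group on C2 should raise the electron density mainly at C4, and C4 would pair with the oxygen. The forecaster reasoned that this would leave a moderate push from C1 toward the carbonyl carbon, and that the imbalance would stay moderate too. So C1-C3 was expected to be clearly the shorter distance at the saddle point, and C4-O8 was expected to be noticeably the longer.

What about the height of the barrier? A simple aliphatic aldehyde should be a weak dienophile, and its oxygen end should be reluctant to engage a carbon. The forecaster argued that the difluoromethyl group would lower the empty orbital of the carbonyl, and that the methyl group would raise the filled orbital of the diene. The locked ring should help as well, and the forecaster judged that these aids would take something off the barrier. The forecaster concluded that one bond well formed and the other still long would make the transition state central.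

Now we turn to the calculation. The reacting atoms form a ring of six atoms at this endo transition state. The optimised structure has a single imaginary frequency of 490i cm-1, and the path runs in one stage.

Start with the carbon-carbon contact, where the calculation has C1-C3 at 1.91 Å at the transition state. The forecast of 2.05 Å for C1-C3 proved 0.14 Å too long, which counts as a hit. The carbon-oxygen contact comes next on the board, with C4-O8 at 2.14 Å. The forecast of 2.30 Å for C4-O8 proved 0.16 Å too long. For scale, the path ends with C1-C3 at 1.57 Å at the product end of the path and C4-O8 at 1.46 Å.

To follow how far each bond has come, by bond order is meant the Wiberg bond order in the IAO basis, by charge the IAO charge, at B3LYP-D3(BJ)/def2-SVP. The bond order of C1-C3 at the transition state, 0.55, is larger than that of C4-O8, 0.31, and at the transition state, C4-O8 is less advanced than C1-C3. C1-C3 has made 57% of its change in bond order at the transition state, and C4-O8 has made 33% of its change in bond order. On average the two forming bonds stand at 45% of their change in bond order, with a synchronicity of 0.74 at the transition state. Let us watch the motion across the saddle point too. C1-C3 makes up 69% of the stretching of the two forming bonds in the imaginary mode, and C4-O8 makes up 31% of the stretching of the two forming bonds in the imaginary mode.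

The old bonds of the two partners deserve a look at the same point. The ring of partner A shows a C9-C2 bond order of 1.42 at the transition state, a C1-C9 bond order of 1.32 and a C2-C4 bond order of 1.41. The carbonyl of partner B shows a C3-O8 bond order of 1.39. On the look of this saddle point, the blind forecast that the transition state would be central holds: this is a central transition state.

The charges come next on the board. Partner A has given up 0.30 e of charge at the transition state, and partner B has taken up 0.30 e of charge at the transition state. At C4 we read -0.15 e on C4 at the reactant end of the path and 0.00 e on C4 at the transition state. At C3 we read 0.27 e on C3 at the reactant end of the path and 0.15 e on C3 at the transition state. At O8 we read -0.38 e on O8 at the reactant end of the path and -0.50 e on O8 at the transition state.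

Now for the energies. The level is B3LYP-D3(BJ)/def2-TZVP//B3LYP-D3(BJ)/def2-SVP in the gas phase, the energies are given in electronic energy and a barrier is counted from the separated molecules, unless something else is named. The step as a whole comes with a reaction energy of -7.1 kcal/mol between the separate, relaxed molecules of the two sides, in electronic energy at B3LYP-D3(BJ)/def2-TZVP//B3LYP-D3(BJ)/def2-SVP in the gas phase. To reach the saddle point both partners must change shape. The electronic distortion energy of partner A at B3LYP-D3(BJ)/def2-SVP in the gas phase, 23.2 kcal/mol, is larger than that of partner B, 19.2 kcal/mol. The 23.2 kcal/mol of electronic energy to distort partner A, the 19.2 kcal/mol of electronic energy to distort partner B and the electronic interaction energy of -28.4 kcal/mol between them add up to the barrier of 14.0 kcal/mol in electronic energy above the separated molecules at B3LYP-D3(BJ)/def2-SVP in the gas phase. The figure we carry away from the board is a 19.5 kcal/mol barrier above the separated molecules, in electronic energy at B3LYP-D3(BJ)/def2-TZVP//B3LYP-D3(BJ)/def2-SVP in the gas phase. The blind forecast of 22.0 kcal/mol for the barrier in electronic energy above the separated molecules at B3LYP-D3(BJ)/def2-TZVP//B3LYP-D3(BJ)/def2-SVP in the gas phase proved 2.5 kcal/mol too high. On the same geometries the more reliable ωB97M-V/def2-TZVP gives this step a barrier of 19.4 kcal/mol and a reaction energy of -15.4 kcal/mol.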